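`O=[S:9]1(=O)[CH2:3][C:1](c2ccccc2Cl)=[C:7](C(F)(F)F)[CH2:8]1>>O=[S:9]=O.FC(F)(F)[C:7]([C:1](c1ccccc1Cl)=[CH2:3])=[CH2:8]`

`O=[S:9]1(=O)[CH2:3][C:1](OC(F)(F)F)=[C:7](C(F)(F)F)[CH2:8]1>>O=[S:9]=O.FC(F)(F)O[C:1](=[CH2:3])[C:7](C(F)(F)F)=[CH2:8]`

The two reactions shown share their class: either one, taken from left to right as drawn, is a cheletropic loss of sulfur dioxide from a 3-sulfolene to a diene.

Both reactions share one core on the left-hand side: a five-membered ring of S9, C3, C1, C7 and C8, with two oxygen atoms on S9, a double bond between C1 and C7, and a trifluoromethyl group on C7. The right-hand side of each reaction holds two separate molecules: sulfur dioxide, which contains S9, and an open-chain diene whose carbon sequence runs C3, C1, C7, C8. For both reactions, C3-S9 breaks and C8-S9 breaks, which opens the ring. C3-C1 rises to a double bond, C7-C8 rises to a double bond, and C1-C7 drops to a single bond. The one group that is changed stands on C1. The 2-chlorophenyl member has a 2-chlorophenyl group there, joined through a ring carbon, with the chlorine atom on the neighbouring ring carbon. The trifluoromethoxy member has a trifluoromethoxy group there, joined through its oxygen atom. On the left-hand side, the group sits on a ring atom whose own bonds change, with C3 between C1 and S9. On the right-hand side, the group is on C1 of the diene, an inner carbon bonded to C3 and C7.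

Structures are not part of the comparison: reactants and products are those of B3LYP-D3(BJ)/def2-SVP, and so are the harmonic frequencies; the level B3LYP-D3(BJ)/def2-SVP and the gas phase are common to the four reaction energies; both reaction energies are defined alike: the difference between the separate, relaxed molecules of the two sides, with the left-hand side subtracted; lower means more negative or less positive, and a lower member is named only where the two differ by more than 1.0 kcal/mol; in the free energies the temperature is 298.15 K and each molecule is an ideal gas at 1 atm; one molecule ends as two in both reactions: translation and rotation are gained at the cost of vibration, a gain of entropy that the free energy counts and the electronic energy does not.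

The 2-chlorophenyl member's reaction energy in electronic energy amounts to 8.4 kcal/mol, the trifluoromethoxy member's to 3.1 kcal/mol; the trifluoromethoxy member's reaction energy is the lower of the two, by 5.3 kcal/mol.

Taken in free energy, the reaction energy is -7.5 kcal/mol in the 2-chlorophenyl member's case and -12.5 kcal/mol in the trifluoromethoxy member's: a difference of 5.0 kcal/mol, and the trifluoromethoxy member lies lower.

Subtracting the 2-chlorophenyl member's reaction energy from the trifluoromethoxy member's gives the energy of a formal exchange: the trifluoromethoxy member's reaction forwards, the 2-chlorophenyl member's backwards.

The shifts from electronic energy to free energy are -15.9 kcal/mol (the 2-chlorophenyl member) and -15.6 kcal/mol (the trifluoromethoxy member); the difference between the two changes by 0.3 kcal/mol, from -5.3 kcal/mol to -5.0 kcal/mol.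

The count for this class covers 365 pairs built from 285 reactions: the median sizes are 16.4 kcal/mol for the shift of a reaction energy and 0.4 kcal/mol for the change of a difference; in eight pairs out of ten the change stays at 0.8 kcal/mol or less; for the 269 pairs that can be ranked in electronic energy, the ranking in free energy is the same in 248, reversed in none and too close to call in 21; this pair was itself counted.

On a further pair from this class, take the difference in free energy to be its value in electronic energy: within 0.8 kcal/mol of that value eight times out of ten; in 248 of the 269 ranked pairs the lower member stays the same; the 0.4 kcal/mol of a difference compares with 16.4 kcal/mol for a reaction energy on its own: at least double; the accuracy of the harmonic treatment is not what these counts test.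

The rule, applied to this pair, misses by 0.3 kcal/mol, within the 0.8 kcal/mol allowed; in electronic energy as in free energy, the lower reaction energy belongs to the trifluoromethoxy member.

How often such an estimate holds was counted on some computed cases of the class; for further cases it may hold less often.

B3LYP-D3(BJ)/def2-SVP puts the electronic reaction energies too low: on the same geometries ωB97M-V/def2-TZVP gives +17.0 kcal/mol for the 2-chlorophenyl member and +12.8 kcal/mol for the trifluoromethoxy member.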